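`C[C:8](C#N)=[N+:7]=[N-:2].N#C[C:1]#[C:3]C#N`

Bonds that have to be made: C8-C1 forms and N2-C3 forms, and those are the two new bonds. The partners are `C[C:8](C#N)=[N+:7]=[N-:2]` and `N#C[C:1]#[C:3]C#N`. In the diazo compound, C8 carries a methyl group and a cyano group and is joined to N7, which is joined to the terminal N2. In the alkyne, C1 and C3 each carry a cyano group. Joining C8 to C1 and N2 to C3 closes the chain C8, N7, N2 onto C3 and C1, so a ring results, as drawn in the product `C[C@:8]1(C#N)[N:7]=[N:2][C:3](C#N)=[C:1]1C#N`. C8-N7 drops to a single bond, and the triple bond C1-C3 goes to a double bond. At the saddle point the reacting atoms form a ring of five atoms.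

Note to self on method: the saddle point and the minima on both sides were optimised at B3LYP-D3(BJ)/def2-SVP, and every other level below is a single point on those geometries. Convention for these notes: energies are given in electronic energy at B3LYP-D3(BJ)/def2-SVP in the gas phase, unless something else is named, and a barrier is counted from the separated molecules.

Questions to carry along. How high is the barrier at the geometry's own level? What does each of the other levels give for it? By how much does each one differ from the geometry's own level?

For the barriers, level by level, the barrier in electronic energy above the separated molecules in the gas phase, always with the saddle point and the minima on both sides as optimised at B3LYP-D3(BJ)/def2-SVP, comes to 10.5 kcal/mol at B3LYP-D3(BJ)/def2-SVP, 18.4 kcal/mol at B3LYP/def2-SVP, 8.9 kcal/mol at B3LYP-D3(BJ)/6-31G(d), 13.8 kcal/mol at M06-2X/def2-TZVP and 13.1 kcal/mol at ωB97X-D/6-311+G(d,p).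

Next the reaction energies, kept apart from the barriers. The geometry's own level gives a reaction energy of -39.8 kcal/mol in electronic energy between the separate, relaxed molecules of the two sides at B3LYP-D3(BJ)/def2-SVP in the gas phase. The second level yields a reaction energy of -32.1 kcal/mol in electronic energy between the separate, relaxed molecules of the two sides at B3LYP/def2-SVP//B3LYP-D3(BJ)/def2-SVP in the gas phase. For the third level the result is a reaction energy of -43.6 kcal/mol in electronic energy between the separate, relaxed molecules of the two sides at B3LYP-D3(BJ)/6-31G(d)//B3LYP-D3(BJ)/def2-SVP in the gas phase. Then comes a reaction energy of -42.1 kcal/mol in electronic energy between the separate, relaxed molecules of the two sides at M06-2X/def2-TZVP//B3LYP-D3(BJ)/def2-SVP in the gas phase. The remaining level has a reaction energy of -46.6 kcal/mol in electronic energy between the separate, relaxed molecules of the two sides at ωB97X-D/6-311+G(d,p)//B3LYP-D3(BJ)/def2-SVP in the gas phase.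

Now the shifts of the barrier, same order of levels. Going from B3LYP-D3(BJ)/def2-SVP to B3LYP/def2-SVP//B3LYP-D3(BJ)/def2-SVP, in electronic energy in the gas phase, raises the barrier, counted from the separated molecules, by 7.9 kcal/mol. Going from B3LYP-D3(BJ)/def2-SVP to B3LYP-D3(BJ)/6-31G(d)//B3LYP-D3(BJ)/def2-SVP, in electronic energy in the gas phase, lowers the barrier, counted from the separated molecules, by 1.6 kcal/mol. Going from B3LYP-D3(BJ)/def2-SVP to M06-2X/def2-TZVP//B3LYP-D3(BJ)/def2-SVP, in electronic energy in the gas phase, raises the barrier, counted from the separated molecules, by 3.3 kcal/mol. Going from B3LYP-D3(BJ)/def2-SVP to ωB97X-D/6-311+G(d,p)//B3LYP-D3(BJ)/def2-SVP, in electronic energy in the gas phase, raises the barrier, counted from the separated molecules, by 2.7 kcal/mol.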